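The tert-butyl member is `CC(C)(C)[N:8]=[N+:9]=[N-:6].C/[CH:5]=[CH:3]/C=O>>CC(C)(C)[N:8]1[N:9]=[N:6][C@H:3](C=O)[C@H:5]1C`, and the trimethylsilyl member is `C[Si](C)(C)[N:8]=[N+:9]=[N-:6].C/[CH:5]=[CH:3]/C=O>>C[Si](C)(C)[N:8]1[N:9]=[N:6][C@H:3](C=O)[C@H:5]1C`.

Each of the two reactions drawn here, read from left to right, is a 1,3-dipolar cycloaddition of an azide to an alkene.

What stays the same in both reactions is the alkene, crotonaldehyde: a four-carbon aldehyde whose double bond runs between C3 and C5. C3 carries the aldehyde group and C5 carries a methyl group. The azide chain stays the same too, three nitrogens in a row, N8, N9 and N6, with a formal positive charge on the middle atom N9 and a formal negative charge on the end atom N6. The bond changes are also shared. N8-C5 forms and N6-C3 forms, so the end nitrogens of the azide each pick up one carbon of the alkene. C5-C3 drops to a single bond, and N8-N9 drops to a single bond. Nothing leaves: every atom of both partners ends up in the product. The one thing changed is the group on N8. In the tert-butyl member N8 is bonded to a carbon bearing three methyl groups; in the trimethylsilyl member N8 is bonded to a silicon bearing three methyl groups. That group sits directly on a reacting atom, one that gains a bond. Each product is a five-membered ring, a triazoline, made of N8, N9, N6, C3 and C5, with the formal charges gone, the tert-butyl or trimethylsilyl group still on N8, the methyl group on C5 and the aldehyde group on C3.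

The two barriers have the same kind of zero: the separated molecules; one set of geometries, from the gas phase, serves both media; no lower barrier is named where the two lie within 1.0 kcal/mol; the numbers compared are electronic energies at B3LYP-D3(BJ)/def2-SVP.

The barriers in the gas phase are 10.0 kcal/mol for the tert-butyl member and 12.7 kcal/mol for the trimethylsilyl member, a gap of 2.7 kcal/mol with the tert-butyl member as the lower.

The tert-butyl member comes to a barrier of 12.4 kcal/mol in a conductor-like polarizable continuum model of acetonitrile, the trimethylsilyl member to one of 15.2 kcal/mol; the gap is 2.8 kcal/mol, and the lower barrier is the tert-butyl member's.

With the change of medium the tert-butyl member's barrier moves by +2.4 kcal/mol and the trimethylsilyl member's by +2.5 kcal/mol; the trimethylsilyl member's barrier less the tert-butyl member's makes a gap of +2.7 kcal/mol before the change and of +2.8 kcal/mol after, a move of 0.1 kcal/mol.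

With 490 pairs of 505 reactions of this class counted, 1.4 kcal/mol is the median size of a barrier's move and 0.5 kcal/mol that of a gap's; eight of ten gaps move by 1.1 kcal/mol or less; the order that is called in the gas phase, in 278 pairs, stands in the conductor-like model of acetonitrile in 228, is turned round in none and is too close to call in 50; this pair is among those counted.

With a further pair of the class in view, the estimate of the gap in the conductor-like model of acetonitrile is the gap in the gas phase, to within 1.1 kcal/mol in eight cases of ten; the barriers themselves move at least twice as far: 1.4 kcal/mol in the median against 0.5 kcal/mol; these numbers are on the change of medium alone, not on how true the continuum model is.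

This pair's own move of the gap, 0.1 kcal/mol, lies within the 1.1 kcal/mol that covers eight cases of ten; the pair's order holds: the tert-butyl member has the lower barrier in the gas phase and in the conductor-like model of acetonitrile.

How often such an estimate holds was counted on some computed cases of the class; for further cases it may hold less often.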